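Which bonds change when `COC(=O)Cc1cc[n:3]cc1.C[C:6](=[O:4])[O:9][OH:1]>>COC(=O)Cc1cc[n+:3]([O-:1])cc1.C[C:6]([OH:4])=[O:9]` runs as drawn, and what barrier does the step have?

As drawn, from left to right, this step is an oxidation of a pyridine at nitrogen to its N-oxide by a peracid.

Two bonds have to form, N3-O1 and H1-O4, and two have to break, O1-H1 and O1-O9. Start with the molecule that receives the oxygen. N3 is the ring nitrogen of a six-membered pyridine ring: it has two ring carbons as neighbours, carries no hydrogen and no substituent, and has no formal charge. The ring carbon opposite N3 bears a methylene group, and that methylene group leads on to a methyl ester.

Now the second reactant, peracetic acid. A methyl group stands on C6, and C6 carries O4 by a double bond and O9 by a single bond. O9 is joined to O1 by a single bond, and O1 bears H1, which places O1 at the end of the chain.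

O1 is the atom that passes from one molecule to the other. H1 stays on the acid side, moving from O1 to O4. Around C6, C6-O4 drops to a single bond and O9-C6 rises to a double bond.

In the first product, N3 bears O1, with a positive formal charge on N3 and a negative formal charge on O1. The second product is acetic acid, in which O9 is now the carbonyl oxygen.

Gas phase, electronic energies, barriers from the separated molecules; the geometries come from B3LYP-D3(BJ)/def2-SVP. This step's barrier reads 26.1 kcal/mol at M06-2X/def2-TZVP and 22.5 kcal/mol at ωB97M-V/def2-TZVP, a move by -3.6 kcal/mol. The median move among 58 steps of its class computed alike is -3.8 kcal/mol; the middle eight tenths reach from -4.0 kcal/mol to -3.6 kcal/mol: this step lies at the upper edge of that span. For a next step computed alike expect the barrier at ωB97M-V/def2-TZVP within 0.2 kcal/mol of its barrier at M06-2X/def2-TZVP plus the class's median: for eight of ten or more of the counted steps the allowance was enough. Left as they are, this step's two barriers are 3.6 kcal/mol apart; the sum with the median, 22.3 kcal/mol, is 0.2 kcal/mol off, within the allowance. The 58 steps counted include this step.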